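Look at the step as drawn: `N#CC[N:1]=[N+:6]=[N-:7].c1cc(C[C:5]#[CH:4])co1>>N#CC[n:1]1[n:6][n:7][cH:4][c:5]1Cc1ccoc1`. Two bonds have to be made, N1-C5 and N7-C4. And what has to break? The azide chain and the alkyne keep their atoms joined: N1-N6, N6-N7 and C5-C4 remain bonds in the product, inside its new five-membered ring. N1 carries the methylene group with the cyano group, C5 carries the methylene group leading to the oxygen-containing ring, and C4 keeps its hydrogen. As drawn, from left to right, this step is a 1,3-dipolar cycloaddition of an azide to an alkyne.

The saddle point and the minima on both sides were optimised at one level, B3LYP-D3(BJ)/def2-SVP. Every other level you meet here is a single point on those geometries. At the saddle point the reacting atoms N1, N6, N7, C4 and C5 form a ring of five atoms. So how high is the barrier, and how far does that number differ from level to level? Here the level is B3LYP-D3(BJ)/def2-SVP in the gas phase, energies are told in electronic energy and a barrier is measured from the separated molecules, save where something else is named. The calculation gives a barrier of 9.7 kcal/mol above the separated molecules, in electronic energy at B3LYP-D3(BJ)/def2-SVP in the gas phase.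

What do the other levels give? The first single point has a barrier of 18.4 kcal/mol above the separated molecules, in electronic energy at B3LYP/def2-SVP//B3LYP-D3(BJ)/def2-SVP in the gas phase. A change of basis set gives a barrier of 14.2 kcal/mol above the separated molecules, in electronic energy at B3LYP-D3(BJ)/def2-TZVP//B3LYP-D3(BJ)/def2-SVP in the gas phase. A change to another functional on that basis set gives a barrier of 19.3 kcal/mol above the separated molecules, in electronic energy at M06-2X/def2-TZVP//B3LYP-D3(BJ)/def2-SVP in the gas phase.

Now what about the two ends of the step? The level of the geometries has a -78.9 kcal/mol reaction energy between the separate, relaxed molecules of the two sides, in electronic energy at B3LYP-D3(BJ)/def2-SVP in the gas phase. Next comes a -70.1 kcal/mol reaction energy between the separate, relaxed molecules of the two sides, in electronic energy at B3LYP/def2-SVP//B3LYP-D3(BJ)/def2-SVP in the gas phase. Then you have a -70.2 kcal/mol reaction energy between the separate, relaxed molecules of the two sides, in electronic energy at B3LYP-D3(BJ)/def2-TZVP//B3LYP-D3(BJ)/def2-SVP in the gas phase. The last entry is a -74.6 kcal/mol reaction energy between the separate, relaxed molecules of the two sides, in electronic energy at M06-2X/def2-TZVP//B3LYP-D3(BJ)/def2-SVP in the gas phase.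

Now set each barrier beside the one at the level of the geometries, in the same order. Take the first single point: from B3LYP-D3(BJ)/def2-SVP to B3LYP/def2-SVP//B3LYP-D3(BJ)/def2-SVP the barrier, counted from the separated molecules, rises by 8.7 kcal/mol; both barriers are in electronic energy in the gas phase. For the change of basis set, from B3LYP-D3(BJ)/def2-SVP to B3LYP-D3(BJ)/def2-TZVP//B3LYP-D3(BJ)/def2-SVP the barrier, counted from the separated molecules, rises by 4.5 kcal/mol; both barriers are in electronic energy in the gas phase. And for the other functional, from B3LYP-D3(BJ)/def2-SVP to M06-2X/def2-TZVP//B3LYP-D3(BJ)/def2-SVP the barrier, counted from the separated molecules, rises by 9.6 kcal/mol; both barriers are in electronic energy in the gas phase.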